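Which groups sit on the reacting atoms? The step as drawn is `CC(=O)[N-:9]/[N+:5](C)=[N:1]/C.CC(=O)[C:8]#[CH:6]>>CC(=O)[N:9]1[N:5](C)[N:1](C)[C:8](C(C)=O)=[CH:6]1`. As drawn, from left to right, this step is a 1,3-dipolar cycloaddition of an azimine to an alkyne.

What does the azimine carry? `C/[N:1]=[N+:5](\C)[N-:9]C(C)=O` is an open chain of three nitrogen atoms, with N5 in the middle. N9, at one end, bears an acetyl group and the formal negative charge, and a single bond joins it to N5. N5 bears a methyl group and the formal positive charge. N1, at the other end, bears a methyl group, and a double bond joins it to N5.

What does the alkyne carry? `[CH:6]#[C:8]C(C)=O` has two different ends on its triple bond. C8 bears an acetyl group, and the carbonyl carbon of that group is bonded directly to C8. C6 bears a hydrogen atom.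

Which atoms meet? The methyl-bearing end of the chain, N1, meets the acetyl-bearing alkyne carbon, C8, and N1-C8 forms. The acetyl-bearing end of the chain, N9, meets the hydrogen-bearing alkyne carbon, C6, and N9-C6 forms. Two new bonds thus join the two molecules at both ends of each. In the same step N1-N5 drops to a single bond and C8-C6 drops to a double bond.

What is new in the product? `CC(=O)[C:8]1=[CH:6][N:9](C(C)=O)[N:5](C)[N:1]1C` holds a ring of five atoms: three nitrogen atoms in a row, closed by two carbon atoms that share a double bond. The formal charges of the chain are gone. N9 still bears its acetyl group, N5 and N1 their methyl groups, C8 its acetyl group and C6 its hydrogen atom.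

Barriers from the complex of the two partners, in electronic energy, in the gas phase, on geometries optimised at B3LYP-D3(BJ)/def2-SVP. The barriers here count from the complex to which the two molecules first bind: at B3LYP-D3(BJ)/def2-SVP it lies 11.5 kcal/mol below them, and from them the barrier would read -2.2 kcal/mol, a negative number. The depth of the complex is no sharp number here: in a double-zeta basis close partners borrow each other's basis functions, and that lowers both the complex and the transition state by a few kcal/mol against the separated molecules.

From B3LYP-D3(BJ)/def2-SVP to B3LYP-D3(BJ)/def2-TZVP this step's barrier goes from 9.3 kcal/mol to 11.4 kcal/mol: by +2.1 kcal/mol. Its class, 304 steps computed alike, has a median of +2.2 kcal/mol for that change, with eight of ten from +1.6 kcal/mol to +2.8 kcal/mol: this step lies inside that span. The barrier at B3LYP-D3(BJ)/def2-SVP with the class's median added came within 0.6 kcal/mol of the barrier at B3LYP-D3(BJ)/def2-TZVP in eight of ten or more of these steps: allow for as much on a next step of the class. For this step the sum is 11.5 kcal/mol and the barrier at B3LYP-D3(BJ)/def2-TZVP 11.4 kcal/mol: 0.1 kcal/mol apart, within the allowance; with nothing added the two barriers lie 2.1 kcal/mol apart; this step is one of the 304 steps counted.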